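Question: which bonds change in the step `C=[C:2](C)[C:9](=[O:4])[N:1](C)C>>[O+:4]#[C-:9].C=[C:2](C)[N:1](C)C`, and what barrier does the calculation give it within its class?

Answer: N1-C2 has to form, C9-C2 and N1-C9 have to break, and C9-O4 rises to a triple bond as drawn. Steps of two public data sets, computed anew, with the same pattern of forming, breaking and order-changing bonds between the same elements make up its class.

The reactant, `C=[C:2](C)[C:9](=[O:4])[N:1](C)C`, is an open-chain tertiary amide, and its structure contains no ring. Its carbonyl carbon C9 has three neighbours: O4, N1 and C2. C9 is the one labelled atom bonded to all three others. N1 bears two methyl groups beside C9 and carries no hydrogen. C2 is an alkene carbon: it bears a methyl group and a double bond to a methylene end, beside its single bond to C9.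

The step takes one molecule to two. Two bonds break and one forms, and both broken bonds are bonds of C9. Of the three bonds at C9, the one to O4 is the one it keeps. What is new in the products: C2 now bears N1 where it bore C9, which gives the enamine `C=[C:2](C)[N:1](C)C`, and C9 and O4 stand alone as carbon monoxide, `[C-:9]#[O+:4]`, drawn with a formal negative charge on C9 and a formal positive charge on O4. The carbon-carbon double bond at C2 is drawn the same on both sides, and so are the methyl groups on N1 and C2. No bond to hydrogen changes. At the saddle point, three of the four labelled atoms form a ring, and a bond that changes lies outside it.

Geometries from B3LYP-D3(BJ)/def2-SVP; on them electronic energies in the gas phase, barriers from the minimum at the reactant end of the path. At B3LYP/def2-SVP this step's barrier is 97.1 kcal/mol, at B3LYP-D3(BJ)/def2-SVP 95.8 kcal/mol: a move by -1.3 kcal/mol. In its class, 58 steps computed alike, the same change comes to -0.6 kcal/mol in the median and to between -1.3 kcal/mol and -0.1 kcal/mol in eight of ten: this step lies at the lower edge of that span. What to allow for on a next step of this class computed alike: 0.7 kcal/mol around the barrier at B3LYP/def2-SVP with the class's median added, as in eight of ten or more of these steps. On this step itself 97.1 kcal/mol with the median added gives 96.5 kcal/mol, 0.7 kcal/mol from the 95.8 kcal/mol at B3LYP-D3(BJ)/def2-SVP: within that allowance; with nothing added the two barriers lie 1.3 kcal/mol apart; this step is itself among the 58 steps counted.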